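Notes to self. All four paths start from the same two molecules: the diene `CO[C:1]([CH:3]=[CH2:6])=[CH2:9]` and the aldehyde `COC(=O)C[CH:2]=[O:7]`. The diene has its methoxy group on C1. C1 is double-bonded to the methylene end C9 and single-bonded to C3, and C3 is double-bonded to the other methylene end, C6. The aldehyde brings the double bond C2-O7, and C2 also holds the side chain with the ester group.

The fork has two parts: which diene end goes to which aldehyde atom, and the shape of the transition state, endo or exo. Drawn for the endo meta path, the step is `CO[C:1]([CH:3]=[CH2:6])=[CH2:9].COC(=O)C[CH:2]=[O:7]>>COC(=O)C[C@@H:2]1[CH2:9][C:1](OC)=[CH:3][CH2:6][O:7]1`. The two new bonds here are C9-C2 and C6-O7, and the product is `COC(=O)C[C@@H:2]1[CH2:9][C:1](OC)=[CH:3][CH2:6][O:7]1`. Its ring has six atoms, with C9 between C2 and C1, and C6 between C3 and O7. The para orientation swaps the partners: C6-C2 and C9-O7 form, giving `COC(=O)C[C@@H:2]1[CH2:6][CH:3]=[C:1](OC)[CH2:9][O:7]1`, with C6 between C3 and C2, and C9 between C1 and O7. In both orientations C2-O7 drops to a single bond, C9-C1 and C3-C6 drop to single bonds, and C1-C3 rises to a double bond. The exo names have the same connections with the opposite drawn configuration at C2: `COC(=O)C[C@H]1CC(OC)=CCO1` on the meta side, `COC(=O)C[C@H]1CC=C(OC)CO1` on the para side. These are mirror images of the endo drawings, but the hand drawn is arbitrary, as each path gives both enantiomers.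

Open questions. How long are the new bonds at each transition state, and how far have they come? How high is each barrier? Does the gap sit between meta and para, or between endo and exo?

At all four transition states the reacting atoms form a ring of six atoms. The bond orders are of Wiberg's kind, in the IAO basis, at B3LYP-D3(BJ)/def2-SVP. For the meta pair, the optimised structures have 1.94 Å for C9-C2 and 2.18 Å for C6-O7 at the transition state of the endo meta path, alongside 1.92 Å for C9-C2 and 2.20 Å for C6-O7 at the transition state of the exo meta path. As for how those bonds are getting on, the two forming bonds have made 41% of their change in bond order on average at the transition state of the endo meta path, and the two forming bonds have made 41% of their change in bond order on average at the transition state of the exo meta path. The para pair has 1.95 Å for C6-C2 and 2.08 Å for C9-O7 at the transition state of the endo para path, alongside 1.98 Å for C6-C2 and 2.08 Å for C9-O7 at the transition state of the exo para path. Here the two forming bonds have made 44% of their change in bond order on average at the transition state of the endo para path, and the two forming bonds have made 44% of their change in bond order on average at the transition state of the exo para path.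

Now the energies. The setting, unless another is named: electronic energy, ωB97M-V/def2-TZVP//B3LYP-D3(BJ)/def2-SVP, the gas phase, with a barrier measured from the separated molecules. How high does each path stand? In rising order of the barrier in electronic energy above the separated molecules at ωB97M-V/def2-TZVP//B3LYP-D3(BJ)/def2-SVP in the gas phase: the endo meta path, 20.5 kcal/mol, and the exo meta path, 21.3 kcal/mol, about the same; the endo para path, 28.3 kcal/mol, and the exo para path, 28.5 kcal/mol, about the same. Taking the meta pair on its own, the barrier in electronic energy above the separated molecules at ωB97M-V/def2-TZVP//B3LYP-D3(BJ)/def2-SVP in the gas phase of the endo meta path and that of the exo meta path lie 0.8 kcal/mol apart, which counts as about the same. The endo meta path and the exo meta path lie too close to name a winner. Across the orientations, the barrier in electronic energy above the separated molecules at ωB97M-V/def2-TZVP//B3LYP-D3(BJ)/def2-SVP in the gas phase of the endo meta path lies 8.0 kcal/mol below that of the exo para path. On the endo side, the barrier in electronic energy above the separated molecules at ωB97M-V/def2-TZVP//B3LYP-D3(BJ)/def2-SVP in the gas phase of the endo para path lies 7.8 kcal/mol above that of the endo meta path.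

Next, what sets the transition states apart, one question at a time. Where on the path do they sit? The transition state is central in all four paths. How evenly do the two new bonds share the work? In rising order of the synchronicity at the transition state: the exo meta path, 0.65, and the endo meta path, 0.66, about the same; the endo para path, 0.80, and the exo para path, 0.82, about the same. Which of the two new bonds has come further? For the meta pair, at the transition state of the endo meta path, C6-O7 is less advanced than C9-C2, and at the transition state of the exo meta path, C9-C2 is further along than C6-O7. On the para side, C6-C2 is further along than C9-O7 at the transition state of the endo para path.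

What about the products, counted against the starting molecules? In rising order of the reaction energy in electronic energy between the separate, relaxed molecules of the two sides at ωB97M-V/def2-TZVP//B3LYP-D3(BJ)/def2-SVP in the gas phase: the endo meta path, -30.0 kcal/mol, and the exo meta path, -30.0 kcal/mol, and the endo para path, -29.3 kcal/mol, and the exo para path, -29.3 kcal/mol, about the same.

Last check, from the step that produced the geometries, meta pair again. One path has a barrier of 13.5 kcal/mol in electronic energy above the separated molecules at B3LYP-D3(BJ)/def2-SVP in the gas phase on the endo meta path. Its partner has a barrier of 14.9 kcal/mol in electronic energy above the separated molecules at B3LYP-D3(BJ)/def2-SVP in the gas phase on the exo meta path. Then the para pair. Here one path has a barrier of 22.1 kcal/mol in electronic energy above the separated molecules at B3LYP-D3(BJ)/def2-SVP in the gas phase on the endo para path. Its partner has a barrier of 21.2 kcal/mol in electronic energy above the separated molecules at B3LYP-D3(BJ)/def2-SVP in the gas phase on the exo para path.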